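`C[S@H+:7][Si-:3](c1ccccc1)c1ccccc1`

Start with the bonds that have to be made and broken, Si3-H7 and S7-H7, and find them in the step as drawn: `C[S@H+:7][Si-:3](c1ccccc1)c1ccccc1>>C[S:7][SiH:3](c1ccccc1)c1ccccc1`. As drawn, from left to right, this step is a shift of a hydrogen from sulfur to silicon in the Lewis adduct of a silylene with a single thiol molecule, the second half of the insertion into the S-H bond, computed in the gas phase. What stands on the left? One molecule, with three neighbours on sulfur S7: a methyl group, H7 and silicon Si3. S7 carries the formal positive charge. And Si3? You count three neighbours there too, S7 and two phenyl rings, and it carries the formal negative charge. Each phenyl ring is a six-membered carbon ring attached to Si3 through one ring carbon. The two formal charges stand on directly bonded atoms, and the molecule as a whole has no net charge. Now follow H7, the one hydrogen on S7. The S7-H7 bond breaks, H7 passes to Si3, and the new Si3-H7 bond forms. Between which atoms does H7 shift? S7 and Si3 are directly bonded on the left, so its new partner is the neighbour of its old one. What do you find on the right? Again one molecule, and this time you see no formal charge on any atom. S7 has two neighbours, the methyl group and Si3. Si3 has four: S7, the former H7 and the two phenyl rings. Barriers are told in electronic energy, at B3LYP-D3(BJ)/def2-SVP; every barrier is taken from the reactant at its lowest located minimum; the structures are the gas-phase ones throughout, and a solvent model is laid on them in single-point calculations. This step has a barrier of 13.2 kcal/mol in the gas phase and one of 14.9 kcal/mol in a conductor-like polarizable continuum model of toluene; the shift with the change of medium is +1.7 kcal/mol. With 141 steps of this class counted, the median shift of the barrier is +2.0 kcal/mol; eight of ten lie between +1.5 kcal/mol and +2.4 kcal/mol; this step is one of the counted; it lies within that span. As for a further step of this class, the estimate of the barrier in the conductor-like model of toluene is the value in the gas phase plus 2.0 kcal/mol, in most cases within 0.5 kcal/mol, the farthest that the span runs from its median; that margin is on the change of medium alone. Taking this step as the case, 13.2 kcal/mol plus 2.0 kcal/mol is 15.2 kcal/mol; in the conductor-like model of toluene the calculation finds 14.9 kcal/mol, so that 0.3 kcal/mol lies between the two, inside the margin; with nothing added the gap would be 1.7 kcal/mol.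

How often such an estimate holds was counted on some computed cases of the class; for further cases it may hold less often.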